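Exam question: what happens at the reacting atoms of `C#[C:3]/[N:6]=[C:2](/N)[NH:4]C>>C#[C:3][NH:4]C.N[C:2]#[N:6]`, and what does the saddle point of this step say about its barrier and about a further step of its class?

The ring of the reacting atoms at the saddle point has four atoms: N4, C2, N6 and C3. The steps classed with this one are steps that start from one molecule, taken from a public data set and computed anew; they share one pattern of bonds with it: a carbon-nitrogen bond forms, two carbon-nitrogen bonds break and a carbon-nitrogen double bond becomes a triple bond. Membership goes by the changing bonds and by which of them share an atom, not by what else the molecule bears; the largest member has 9 non-hydrogen atoms.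

The reactant `C#[C:3]/[N:6]=[C:2](/N)[NH:4]C` is a guanidine: C2 is bonded to three nitrogens, N4, N6 and the nitrogen of an amino group, and its double bond goes to N6. N4 bears a methyl group and one hydrogen. N6 bears no hydrogen; its other neighbour is C3, the inner carbon of an ethynyl group, whose triple bond leads to a terminal carbon with one hydrogen. Two bonds break, N6-C3 and N4-C2, and the one molecule becomes two. N4-C3 forms and gives `C#[C:3][NH:4]C`, whose N4 bears the methyl group, a hydrogen and the ethynyl group. C2-N6 rises to a triple bond in `N[C:2]#[N:6]`, whose C2 also bears the amino group and whose N6 is terminal.

Measured from the minimum at the reactant end of the path, the two barriers share one level, B3LYP-D3(BJ)/def2-SVP, which also gave geometries and harmonic frequencies; the gas counts as ideal, 1 atm, 298.15 K; in this class one molecule passes through the saddle point. A Gibbs free energy of activation adds to the electronic barrier the changes in zero-point energy, thermal enthalpy and, times minus the temperature, entropy. This step has an electronic barrier of 89.8 kcal/mol; in free energy it stands at 88.4 kcal/mol: a correction of -1.4 kcal/mol. Over 36 counted steps of the class: a median correction of -1.9 kcal/mol, -2.9 kcal/mol to -1.0 kcal/mol for four in five; this step's correction lies inside that range. With 1.9 kcal/mol taken off, the electronic barrier met the barrier in free energy within 1.0 kcal/mol in at least four of five counted steps; the same serves for a further step of the class. 89.8 kcal/mol less 1.9 kcal/mol leaves 87.9 kcal/mol; computed: 88.4 kcal/mol; the gap, 0.5 kcal/mol, lies inside the margin.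

How often such an estimate holds was counted on some computed cases of the class; for further cases it may hold less often.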